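In the step `F[C:7]1=[CH:6][CH2:1][CH2:5][CH:13]=[CH:9]1.Cl[C:4]#[CH:8]>>F[c:7]1[cH:6][cH:1][cH:5][cH:13][cH:9]1.Cl[CH:4]=[CH2:8]`, the bonds to be made are H1-C8 and H5-C4, and the bonds to be broken are H1-C1 and C5-H5. As drawn, from left to right, this step is a transfer of two hydrogens from a cyclohexadiene to an alkyne, drawn as one step. Partner A is `F[C:7]1=[CH:6][CH2:1][CH2:5][CH:13]=[CH:9]1`, which bears C1, H1, H5, C5, C6, C7, C9 and C13, and partner B is `[CH:8]#[C:4]Cl`, which bears C4 and C8.

Partner A is a six-membered ring. The two departing hydrogens stand on neighbouring ring carbons, as C1 and C5 are joined directly. C1 is also bonded to C6, which carries a double bond to C7, and C5 is bonded to C13, which carries a double bond to C9. Fluorine sits on C7, so neither C1 nor C5 bears it. In partner B, chlorine sits on C4, so the two receiving carbons differ: H5 goes to the carbon with chlorine, and H1 goes to C8, which carries a hydrogen of its own. With both hydrogens gone, the ring of partner A is a benzene ring, and the triple bond C8-C4 has become a double bond. Do the two hydrogens travel in one stage or in separate stages? Where do they stand at the top of the climb?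

The optimised transition state has H1-C8 at 1.56 Å and H5-C4 at 1.52 Å and H1-C1 at 1.23 Å and C5-H5 at 1.24 Å at the transition state. The path starts from H1-C1 at 1.10 Å at the reactant end of the path and C5-H5 at 1.11 Å. It ends with H1-C8 at 1.09 Å at the product end of the path and H5-C4 at 1.09 Å.

How far has each bond come in electronic terms? Charges are IAO charges and bond orders are Wiberg bond orders in the IAO basis, at B3LYP-D3(BJ)/def2-SVP. The bond order of H1-C8 at the transition state, 0.28, and that of H5-C4, 0.29, are about the same, and the bond order of H1-C1 at the transition state, 0.64, and that of C5-H5, 0.63, are about the same. The four forming and breaking bonds have made 31% of their change in bond order on average at the transition state, and this is an early transition state. Along the path the bonds change in one stage, and along the path H1-C1 and C5-H5 change together. Along the path H5-C4 and H1-C8 change together, with a synchronicity of 0.98 at the transition state.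

Which partner gives up electrons on the way to this structure, and which takes them up? Partner A has given up 0.14 e of charge at the transition state, and partner B has taken up 0.14 e of charge at the transition state. On the side of the frontier orbitals of the separate molecules, the gap from the HOMO of partner A to the LUMO of partner B at B3LYP-D3(BJ)/def2-SVP, 6.9 eV, is larger than the gap from the HOMO of partner B to the LUMO of partner A at B3LYP-D3(BJ)/def2-SVP, 6.6 eV.

How high is the climb? The setting, unless another is named: free energy (harmonic, 1 M), ωB97M-V/def2-TZVP//B3LYP-D3(BJ)/def2-SVP, the gas phase, with a barrier measured from the separated molecules. The calculation arrives at a 38.6 kcal/mol barrier in free energy (harmonic, 1 M) above the separated molecules at ωB97M-V/def2-TZVP//B3LYP-D3(BJ)/def2-SVP in the gas phase. What does it cost to bend each partner into its shape at the saddle point, and what does the contact between them return? The 20.5 kcal/mol of electronic energy to distort partner A, the 15.3 kcal/mol of electronic energy to distort partner B and the electronic interaction energy of -13.9 kcal/mol between them add up to the barrier of 21.9 kcal/mol in electronic energy above the separated molecules at B3LYP-D3(BJ)/def2-SVP in the gas phase.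

Where does the step end? It closes with a reaction energy that comes to -57.3 kcal/mol in free energy (harmonic, 1 M) between the separate, relaxed molecules of the two sides at ωB97M-V/def2-TZVP//B3LYP-D3(BJ)/def2-SVP in the gas phase.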